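The alkene `C/[CH:5]=[CH:1]/Cl` carries a methyl group on C5 and a chlorine on C1, and both members use this same alkene. The oxidant is either `[O:4]=[C:2]([O:6][OH:9])C(F)(F)F` or `C[C:2](=[O:4])[O:6][OH:9]`. In each, a chain runs from C2 through O6 to O9, O9 bears H9, and C2 also carries the carbonyl oxygen O4. In the step, C5-O9 and C1-O9 form, O9-O6 and O9-H9 break, and H9-O4 forms.

The group that varies stands on C2: a trifluoromethyl group in one member, a methyl group in the other. No bond to C2 forms or breaks. C2 sits next to O6 and O4, two bonds from O9.

What should this change do? The forecaster pictured O9 passing to the two alkene carbons as the alkene supplied its pi electrons. The forecaster reasoned that anything making O9 poorer in electrons should help. It reasoned that the trifluoromethyl group would draw density through the carbonyl from both peroxide oxygens. It argued that O9 would then be a stronger electrophile, and that the departing fragment would be far better stabilized as O9-O6 stretched. The methyl group was expected to do the opposite. The forecaster concluded that the trifluoromethyl member would have the lower barrier. It also guessed a size for the gap between the two barriers.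

Energies are given in electronic energy at ωB97M-V/def2-TZVP//B3LYP-D3(BJ)/def2-SVP in the gas phase, unless something else is named, and a barrier is counted from the separated molecules. The blind forecast that the trifluoromethyl member would have the lower barrier holds: the barrier in electronic energy above the separated molecules at ωB97M-V/def2-TZVP//B3LYP-D3(BJ)/def2-SVP in the gas phase for the methyl member, 26.5 kcal/mol, is higher than that for the trifluoromethyl member, 19.5 kcal/mol. As to the gap, the blind forecast of 5.0 kcal/mol for the gap by which the trifluoromethyl member would lie below the other, both barriers taken in electronic energy above the separated molecules at ωB97M-V/def2-TZVP//B3LYP-D3(BJ)/def2-SVP in the gas phase, came out 2.0 kcal/mol too small, which counts as a hit.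

In the calculation, the barrier in electronic energy above the separated molecules at ωB97M-V/def2-TZVP//B3LYP-D3(BJ)/def2-SVP in the gas phase of the methyl member lies 7.0 kcal/mol above that of the trifluoromethyl member.

What do the two transition states look like? By bond order is meant the Wiberg bond order in the IAO basis, by charge the IAO charge, at B3LYP-D3(BJ)/def2-SVP. O6 is bonded to C2, and O9-O6 breaks, so this is the next bond to ask about. O9-O6 is further along than O9-H9 at the transition state of the trifluoromethyl member, and O9-O6 is further along than O9-H9 at the transition state of the methyl member. Across the optimised structures, the two members are about the same in the share of its change in bond order that C1-O9 has made, the share of its change in bond order that H9-O4 has made, the share of its change in bond order that O9-H9 has made, the share of its change in bond order that O9-O6 has made, the charge on C5, the charge on C1, the charge on O9 and the charge on H9, all at the transition state.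

Then comes C5-O9, one of the two new carbon-oxygen bonds. The share of its change in bond order that C5-O9 has made at the transition state of the trifluoromethyl member, 35%, is smaller than that at the transition state of the methyl member, 43%. Within the methyl member, C5-O9 is further along than C1-O9 at the transition state of the methyl member. As for the place on the path, the transition state is early in both members.

Where does the step end? In the computed energies, the reaction energy in electronic energy between the separate, relaxed molecules of the two sides at ωB97M-V/def2-TZVP//B3LYP-D3(BJ)/def2-SVP in the gas phase for the methyl member, -51.6 kcal/mol, is higher than that for the trifluoromethyl member, -55.0 kcal/mol. One more pair of barriers stands beside the first: the barrier in electronic energy above the separated molecules at B3LYP-D3(BJ)/def2-SVP in the gas phase for the methyl member, 14.2 kcal/mol, is higher than that for the trifluoromethyl member, 8.0 kcal/mol.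

What of the two oxygens on C2? The charge on O6 at the transition state of the trifluoromethyl member, -0.32 e, is more positive than that at the transition state of the methyl member, -0.35 e. On the carbonyl side, the charge on O4 at the transition state of the trifluoromethyl member, -0.47 e, is more positive than that at the transition state of the methyl member, -0.51 e.

Which charge on O4 goes with the lower barrier in this pair?

In this pair the lower barrier in electronic energy above the separated molecules at ωB97M-V/def2-TZVP//B3LYP-D3(BJ)/def2-SVP in the gas phase goes with the less negative charge on O4 at the transition state.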